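In `CC(=O)c1ccc([C:6]#[N+:1][S-:9])cc1.C[C:3]#[C:4]Br>>CC(=O)c1ccc(-[c:6]2[n:1][s:9][c:4](Br)[c:3]2C)cc1` two bonds have to be made, C6-C3 and S9-C4, and none has to be broken. As drawn, from left to right, this step is a 1,3-dipolar cycloaddition of a nitrile sulfide to an alkyne.

The nitrile sulfide `CC(=O)c1ccc([C:6]#[N+:1][S-:9])cc1` is a chain of three reacting atoms. C6 is triply bonded to N1, N1 carries a formal positive charge, and S9, with a formal negative charge, is attached to N1 alone. C6 also bears a benzene ring, and that ring carries an acetyl group para to C6. Neither the benzene ring nor the acetyl group has a bond on the list of those that change.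

The alkyne `C[C:3]#[C:4]Br` is a small molecule with two different ends. Its triple bond joins C3 to C4, C3 bears a methyl group, and C4 bears a bromine atom. Each alkyne carbon has one partner in the step as drawn: the methyl-bearing C3 is joined to C6, and the bromine-bearing C4 is joined to S9. C6-C3 is thus a new carbon-carbon bond, and S9-C4 is a new carbon-sulfur bond. The two triple bonds, C6-N1 and C3-C4, are both given up in the same step, and each of them becomes a bond of the new ring.

The product `CC(=O)c1ccc(-[c:6]2[n:1][s:9][c:4](Br)[c:3]2C)cc1` holds a new five-membered isothiazole ring. In it, C6 bears the acetyl-substituted benzene ring and is bonded to N1 and C3, S9 links N1 to C4, C3 bears the methyl group, and C4 bears the bromine atom.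

Geometries from B3LYP-D3(BJ)/def2-SVP; on them electronic energies in the gas phase, barriers from the separated molecules. This step's barrier is 20.4 kcal/mol at B3LYP/def2-SVP and 11.2 kcal/mol at B3LYP-D3(BJ)/def2-SVP: it moves by -9.2 kcal/mol. Over 298 steps of the class, computed alike, that change has a median of -8.1 kcal/mol; its middle eight tenths run from -10.0 kcal/mol to -6.1 kcal/mol: this step lies inside that span. What to allow for on a next step of this class computed alike: 2.0 kcal/mol around the barrier at B3LYP/def2-SVP with the class's median added, as in eight of ten or more of these steps. On this step itself 20.4 kcal/mol with the median added gives 12.3 kcal/mol, 1.1 kcal/mol from the 11.2 kcal/mol at B3LYP-D3(BJ)/def2-SVP: within that allowance.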